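Your question was what forms and what breaks in this step, and the drawing answers that first. `[Pd+:2]<-1<-2(<-[P:4](CC[P:6]1(C(C)C)C(C)C)(C(C)C)C(C)C)([c:5]1cc(c(cc1)S(=O)(=O)NCCC)[C@@H]1NC(=O)NC1=O)<-[CH:3](=[CH2:1]2)C#N>>[Pd+:2]<-1<-2(<-[P:4](C(C)C)(C(C)C)CC[P:6]2(C(C)C)C(C)C)[C@@H:3](C#N)[CH2:1][c:5]21cc(c(S(NCCC)(=O)=O)cc2)[C@H]1C(NC(N1)=O)=O`. In the drawing C5-C1 forms while Pd2-C1 breaks and Pd2-C5 loosens. What happens here is the shift of an aryl carbon from cationic palladium to a bound alkene. An arrow shows a ligand atom that lends electrons to the metal, and neighbouring carbons with arrows are held side-on as one unit. Both energies and geometries stem from the neural network potential OrbMol v2.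

Now read what sits on the metal. Pd2 holds a six-membered aromatic ring through C5, and that ring carries a propyl sulfonamide group and a hydantoin ring on neighbouring carbons. The alkene C1-C3 sits on Pd2 as well, with a nitrile group on C3 and C1 as its terminal methylene carbon. P4 and P6 form a five-membered ring with Pd2 through an ethane bridge, and isopropyl groups fill their remaining places. The ligands on Pd2 at the start include bis(diisopropylphosphino)ethane. The system holds a single positive charge, with no counterion. In the product, C1 is a methylene link between C3 and C5, while C3 carries the nitrile group and a bond to Pd2. The sulfonamide and the hydantoin stay on the aromatic ring throughout.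

The drawing leaves several things open. Which groups stand across the metal from one another, and does that arrangement last through the step? At the start C5 stands across Pd2 from P4, at the end C3 from P6, and no rearranged form was examined. Does the alkene have to turn before the aryl carbon can reach it? The alkene starts in the plane of the other ligands, so no turn from an upright form is in the barrier. Does C5 leave the metal altogether once C1 has taken it? C5 stays on Pd2 at the end in a looser hold, drawn as an arrow.

Now follow the shape through the three points. How far along is the new bond at the top? C5-C1 passes from 2.59 Å through 2.04 Å at the top to 1.51 Å. What becomes of the alkene link? At the outset C3-C1 is 1.36 Å, at the top 1.43 Å, at the finish 1.53 Å. Does Pd2 let go of its old partners early? Pd2-C5 is 2.07 Å at the outset and 2.15 Å at the top, and at the outset Pd2-C1 is 2.35 Å, at the top 2.30 Å, at the finish 2.72 Å. What does the metal do with C3? Pd2-C3 is 2.15 Å at the top and 2.10 Å at the finish. The angle C5-Pd2-C3 is 105° at the outset and 91° at the top. Does the metal keep its grip on the phosphorus atoms? At the top Pd2-P4 measures 2.32 Å; it is 2.39 Å at the outset and 2.26 Å at the finish. Pd2-P6 is 2.30 Å at the outset, 2.33 Å at the top and 2.37 Å at the finish.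

Last come the energies. OrbMol v2 imitates ωB97M-V/def2-TZVPD, and a small network trained at that level on similar steps corrected the electronic energies. Now walk the path. Counting starts at the starting minimum, in gas-phase electronic energy. The path starts with a climb of 5.9 kcal/mol to the saddle point. The barrier is that of one initial conformer. The step ends 21.6 kcal/mol below its start, and that leaves a barrier of 27.5 kcal/mol for the way back.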